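I start where the forecaster started. It saw the structures, the bonds that change, the level, the medium and the question. It saw no number of the calculation.

Here is the step as drawn: `C/[N+:3]([CH2-:4])=[CH:1]/C.Br[C:5]#[CH:2]>>C[N:3]1[CH2:4][CH:2]=[C:5](Br)[C@H:1]1C`.

As drawn, from left to right, this step is a 1,3-dipolar cycloaddition of an azomethine ylide to an alkyne.

Partner A is `[CH2-:4]/[N+:3](C)=[CH:1]\C`, which bears C1, N3 and C4, and partner B is `[CH:2]#[C:5]Br`, which bears C2 and C5.

I read the drawing before anything else. N3 carries the positive charge and a methyl group, and it links C1 and C4. C4 is a methylene end with a formal negative charge. C1 carries a methyl group. Bromine sits on C5, and C2 carries a hydrogen. Two bonds form: C1-C5 and C4-C2. The product therefore holds a ring of five atoms. C5-C2 is triple on the left and double on the right, and C1-N3 is double on the left and single on the right.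

Now the forecaster's reasoning. It reasoned that C4 would carry the largest share of the nucleophilic character. It thought that the methyl group on C1 would dilute the reactivity of that end. The forecaster judged that C2 would be the more electrophilic alkyne carbon. It concluded that C4-C2 should be the more advanced contact and C1-C5 the longer one. It expected a high-lying ylide and a bromine-lowered acceptor orbital to give a small gap. The barrier should then be low. The forecaster reasoned that a strongly exothermic step would have an early saddle point. It pictured both forming bonds as still long.

I turn to the calculation now, one question at a time. Does the path have a single stage? The path runs in one stage.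

Lengths come next. I take the contact between the two substituted carbons. The optimised saddle point has C1-C5 measuring 2.53 Å at the transition state. The forecast of 2.50 Å for C1-C5 turned out 0.03 Å too short, which counts as a hit.

Now I take the contact between the methylene end and the hydrogen-bearing alkyne carbon. The same structure has C4-C2 measuring 2.71 Å. The forecast of 2.30 Å for C4-C2 turned out 0.41 Å too short. C4-C2 at the transition state, 2.71 Å, is longer than C1-C5, 2.53 Å. The forecast that C1-C5 would be the longer contact does not hold.

I check the motion at the saddle point. The structure has a single imaginary frequency of 242i cm-1. Of the stretching of the two forming bonds in the imaginary mode, C1-C5 makes up 68%, and of the stretching of the two forming bonds in the imaginary mode, C4-C2 makes up 32%. The ring closes with C1-C5 measuring 1.51 Å at the product end of the path and C4-C2 measuring 1.50 Å.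

I need a measure of bonding now. Charges are IAO charges and bond orders are Wiberg bond orders in the IAO basis, at B3LYP-D3(BJ)/def2-SVP. The two forming contacts carry a bond order of 0.17 for C1-C5 at the transition state and a bond order of 0.16 for C4-C2. The bonds already in place carry a bond order of 1.35 for C1-N3, a bond order of 1.35 for C4-N3 and a bond order of 2.67 for C5-C2. C1-C5 has made 16% of its change in bond order, and C4-C2 has made 14% of its change in bond order. The two forming bonds have made 15% of their change in bond order on average. At the transition state, C1-C5 and C4-C2 are about equally far along. The saddle point has a synchronicity of 0.95 at the transition state. The blind forecast that the transition state would be early holds: this is an early transition state.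

I look at the charges on the reacting ends. At the methylene end I find -0.43 e on C4 at the reactant end of the path, then -0.34 e on C4 at the transition state. On the alkyne I find -0.21 e on C2 at the reactant end of the path, then -0.26 e on C2 at the transition state.

Then the frontier orbitals. The gap from the HOMO of partner B to the LUMO of partner A at B3LYP-D3(BJ)/def2-SVP, 7.6 eV, is larger than the gap from the HOMO of partner A to the LUMO of partner B at B3LYP-D3(BJ)/def2-SVP, 4.1 eV.

Energy is the last question. What follows is electronic energy at ωB97M-V/def2-TZVP on geometries from B3LYP-D3(BJ)/def2-SVP in the gas phase, with each barrier counted from the separated molecules, wherever nothing else is named. The step as a whole has a reaction energy of -93.1 kcal/mol at ωB97M-V/def2-TZVP//B3LYP-D3(BJ)/def2-SVP in the gas phase, in electronic energy, between the separate, relaxed molecules of the two sides. The climb from the bound pair comes out as a 4.1 kcal/mol barrier at ωB97M-V/def2-TZVP//B3LYP-D3(BJ)/def2-SVP in the gas phase, in electronic energy, above the complex of the two partners. The other count gives a -0.4 kcal/mol barrier at ωB97M-V/def2-TZVP//B3LYP-D3(BJ)/def2-SVP in the gas phase, in electronic energy, above the separated molecules. The blind forecast of 7.0 kcal/mol for the barrier in electronic energy above the separated molecules at ωB97M-V/def2-TZVP//B3LYP-D3(BJ)/def2-SVP in the gas phase turned out 7.4 kcal/mol too high.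

The separated molecules first bind to a complex that lies 4.5 kcal/mol below them; the saddle point lies above that complex and below the separated molecules: hence the minus sign.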